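The forecaster thought of one thing on seeing `C[CH:6]=[CH2:5].N#Cc1cccc([C:4](=[O:9])[O:7][OH:1])c1>>C[C@H:6]1[CH2:5][O:1]1.N#Cc1cccc([C:4]([OH:9])=[O:7])c1`. As drawn, from left to right, this step is an epoxidation of an alkene by a peracid (the Prilezhaev reaction). Partner A is `[CH2:5]=[CH:6]C`, which bears C5 and C6, and partner B is `N#Cc1cccc([C:4](=[O:9])[O:7][OH:1])c1`, which bears O1, H1, C4, O7 and O9. The forecaster pictured O1 reaching C5 and C6 at once.

I read the drawing bond by bond. The alkene carbons are C5 and C6, and C6 carries the methyl group. O1 sits on O7 and carries H1. C4 holds O7 and O9 and stands on the ring with the cyano group. Three bonds must form: C5-O1, C6-O1 and H1-O9. Two must break: O1-H1 and O1-O7. C5-C6 drops to a single bond. C4-O9 drops to a single bond, and O7-C4 rises to a double bond. One product holds a three-membered ring.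

Back to the forecaster's line. The forecaster argued that the methyl group on C6 would make the double bond more nucleophilic. The forecaster reasoned that the cyano group would make the peroxide oxygen more electrophilic. It reasoned that the cyano group would stabilise the leaving carboxylate too. Both effects should lower the barrier. The forecaster judged the height from the complex of the two partners with these effects in mind. The forecaster reasoned that H1 would scarcely have moved at the saddle point. It thought O1-H1 would stay intact and stretch only slightly. It expected H1-O9 to stay long, with a contact between H1 and O9 and no real transfer yet. The forecaster assumed that O1-O7 would stretch moderately. It expected the two carbon-oxygen bonds to stay long. The forecaster concluded that the geometry would resemble the reactants and that the transition state would be early.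

Now I turn to the calculation. Energies are given in enthalpy at B3LYP-D3(BJ)/def2-TZVP//B3LYP-D3(BJ)/def2-SVP in the gas phase and a barrier is counted from the complex of the two partners, unless something else is named. The saddle point comes with a single imaginary frequency of 431i cm-1. Along the path the bonds change in one stage.

I start the energies with one measure: the calculation has a barrier that comes to 10.7 kcal/mol in electronic energy above the separated molecules at B3LYP-D3(BJ)/def2-SVP in the gas phase. My working number is a barrier that comes to 14.4 kcal/mol in enthalpy above the complex of the two partners at B3LYP-D3(BJ)/def2-TZVP//B3LYP-D3(BJ)/def2-SVP in the gas phase. The blind forecast of 15.0 kcal/mol for the barrier in enthalpy above the complex of the two partners at B3LYP-D3(BJ)/def2-TZVP//B3LYP-D3(BJ)/def2-SVP in the gas phase was 0.6 kcal/mol too high, which counts as a hit. Past the summit comes a reaction energy that comes to -51.8 kcal/mol in enthalpy between the minima at the two ends of the path at B3LYP-D3(BJ)/def2-TZVP//B3LYP-D3(BJ)/def2-SVP in the gas phase.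

Now the migrating atom, H1. The path carries an O1-H1 distance of 0.99 Å at the reactant end of the path and an O1-H1 distance of 1.01 Å at the transition state. The forecast of 1.00 Å for O1-H1 was 0.01 Å too short, which counts as a hit. I move to the other side of H1. The optimised structure has an H1-O9 distance of 1.64 Å. The forecast of 1.75 Å for H1-O9 was 0.11 Å too long.

Oxygen delivery comes next. At the saddle point I find a C5-O1 distance of 2.08 Å and a C6-O1 distance of 2.11 Å. In the ring I read a C5-O1 distance of 1.43 Å at the product end of the path and a C6-O1 distance of 1.44 Å. The peroxide link shows an O1-O7 distance of 1.42 Å at the reactant end of the path and then an O1-O7 distance of 1.82 Å at the transition state.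

What does each partner pay to reach that shape? The electronic distortion energy of partner B at B3LYP-D3(BJ)/def2-SVP in the gas phase, 26.0 kcal/mol, is larger than that of partner A, 1.0 kcal/mol. Against that cost stands an electronic interaction energy of -16.4 kcal/mol between the two distorted partners at the transition state at B3LYP-D3(BJ)/def2-SVP in the gas phase. Which orbital pair lies closer? The gap from the HOMO of partner A to the LUMO of partner B at B3LYP-D3(BJ)/def2-SVP, 4.5 eV, is smaller than the gap from the HOMO of partner B to the LUMO of partner A at B3LYP-D3(BJ)/def2-SVP, 8.4 eV.

Charges and bond orders next. The charges are IAO charges and the bond orders are of Wiberg's kind, in the IAO basis, at B3LYP-D3(BJ)/def2-SVP. Charge first: partner A has given up 0.33 e of charge at the transition state, and partner B has taken up 0.33 e of charge at the transition state. I set O7 with a charge of -0.16 e at the reactant end of the path beside O7 with a charge of -0.34 e at the transition state.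

How far has each bond come? C5-O1 stands at 34% of its change in bond order, and C6-O1 stands at 30% of its change in bond order. O1-O7 stands at 46% of its change in bond order. H1-O9 stands at 14% of its change in bond order, and O1-H1 stands at 9% of its change in bond order. On average the several forming and breaking bonds stand at 27% of their change in bond order. The blind forecast that the transition state would be early holds: the saddle point is early.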